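Problem as set: for `C1[C@@H]2N[C@@H]2[CH2:5][O:8]1>>C1[C@@H]2N[C@@H]2[C-:5]=[O+:8]1.[H][H]`, at B3LYP/def2-SVP on geometries from B3LYP-D3(BJ)/def2-SVP, in the gas phase, what is the barrier as electronic energy, counted from the minimum at the reactant end of the path? And how long is each forming or breaking bond at the transition state?

Solution notes. Read the structures: C5 sits next to the ring oxygen O8 and carries H5a and H5b. C5-H5a breaks, C5-H5b breaks, and H5a-H5b forms, so dihydrogen leaves from one carbon. The three reacting atoms make a three-membered ring at the saddle point. The drawn product has a formal negative charge on C5 and a formal positive charge on O8.

What would one expect from the structures alone? The forecaster reasoned that giving up two bonds from carbon to hydrogen in return for the single bond of dihydrogen should be very costly and should leave a high-energy divalent carbon, that lone-pair donation from the neighbouring oxygen should ease this somewhat, and that the barrier must still sit above a large reaction energy. For the geometry, the forecaster expected H5a-H5b to be somewhat longer than in free dihydrogen, and the two breaking bonds to be unequally stretched, with C5-H5b taken as the more stretched one.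

Now what this level of theory gives. On the energy: the blind forecast of 83.0 kcal/mol for the barrier in electronic energy above the minimum at the reactant end of the path at B3LYP/def2-SVP//B3LYP-D3(BJ)/def2-SVP in the gas phase came out 2.9 kcal/mol too low. For the new bond, the blind forecast of 0.95 Å for H5a-H5b at the transition state came out exactly right, which counts as a hit. For the breaking bond, the forecast of 1.55 Å for C5-H5b came out 0.27 Å too long. Between the two breaking bonds, C5-H5a at the transition state, 1.88 Å, is longer than C5-H5b, 1.28 Å. The guess that C5-H5b would be the more stretched one did not hold. The oxygen side shows O8-C5 with a Wiberg bond order (IAO basis) of 1.26 at the transition state.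

To sum up, the barrier is 85.9 kcal/mol in electronic energy, counted from the reactant, at B3LYP/def2-SVP in the gas phase. At the saddle point H5a-H5b is 0.95 Å, C5-H5a is 1.88 Å and C5-H5b is 1.28 Å.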